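`[CH:4]#[N+:9][CH2-:7].COC(=O)CC[C:1]#[CH:6]>>COC(=O)CC[C:1]1=[CH:6][CH2:7][N:9]=[CH:4]1`

`[CH:4]#[N+:9][CH2-:7].C[Si](C)(C)CC[C:1]#[CH:6]>>C[Si](C)(C)CC[C:1]1=[CH:6][CH2:7][N:9]=[CH:4]1`

As drawn, from left to right, either reaction is a 1,3-dipolar cycloaddition of a nitrile ylide to an alkyne.

One group separates the two structures: the (methoxycarbonyl)methyl member carries a (methoxycarbonyl)methyl group where the (trimethylsilyl)methyl member carries a (trimethylsilyl)methyl group. The nitrile ylide is the same molecule in both reactions. It is a chain of three heavy atoms: C4 bears one hydrogen and is triply bonded to N9, which has a formal positive charge, and N9 is bonded to C7, a methylene carbon with a formal negative charge. The other partner in each reaction is a terminal alkyne, in which C6 bears one hydrogen and C1 bears the carbon chain. Two bonds form in each reaction: C4-C1 and C7-C6. C1-C6 and C4-N9 each drop to a double bond, and no bond breaks as drawn. The changed group stands on a methylene carbon, and that carbon is bonded to C1. The group therefore sits not on a reacting atom but on a neighbour of one. Each product holds a five-membered ring with one nitrogen atom. Its ring atoms are C1, C6, C7, N9 and C4, with C7 as the ring methylene, N9 as an imine nitrogen and the side chain still on C1.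

Which barrier is the lower is said only for gaps over 1.0 kcal/mol; the two barriers have one kind of zero: the separated molecules; the numbers compared are barriers at B3LYP-D3(BJ)/def2-SVP in the gas phase; both kinds of energy rest on the geometries computed at B3LYP-D3(BJ)/def2-SVP, and the harmonic frequencies are computed there too; 298.15 K and 1 atm, ideal gas, are the conditions of the free energies; the free energy, unlike the electronic energy, counts that two separate molecules give up free motion to reach one saddle point.

The (methoxycarbonyl)methyl member's barrier stands at 6.3 kcal/mol and the (trimethylsilyl)methyl member's at 7.4 kcal/mol in electronic energy: the two lie 1.1 kcal/mol apart, and the (methoxycarbonyl)methyl member has the lower barrier.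

The barriers in free energy are 19.9 kcal/mol for the (methoxycarbonyl)methyl member and 19.6 kcal/mol for the (trimethylsilyl)methyl member; at 0.3 kcal/mol apart the two are too close to call.

The change from electronic energy to free energy moves the (methoxycarbonyl)methyl member's barrier by +13.6 kcal/mol and the (trimethylsilyl)methyl member's by +12.2 kcal/mol; the gap between the two, counted as the (trimethylsilyl)methyl member's barrier less the (methoxycarbonyl)methyl member's, changes from +1.1 kcal/mol to -0.3 kcal/mol, by 1.4 kcal/mol.

Over 136 counted pairs, made of 153 reactions of this class, by size, the median move is 12.6 kcal/mol for a barrier and 0.5 kcal/mol for a gap, and eight gaps of ten move by 1.1 kcal/mol or less; the order that is called in electronic energy, in 99 pairs, stands in free energy in 86, is turned round in 1 and is too close to call in 12; this pair is among those counted.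

If a further pair of this class is in question, the gap in electronic energy stands for the gap in free energy, give or take 1.1 kcal/mol in eight cases of ten; against a gap's 0.5 kcal/mol, a barrier's own median move is 12.6 kcal/mol: twice as much or more; what is counted is how the change of the kind of energy carries through a pair, not the error of the harmonic treatment.

With 1.4 kcal/mol, the move of this pair's gap lies beyond the 1.1 kcal/mol that eight of ten keep; the order of the two is called in electronic energy and too close to call in free energy.

How often such an estimate holds was counted on some computed cases of the class; for further cases it may hold less often.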